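`C[Si](C)(C)[N:2]=[N+:5]=[N-:4].CC(=O)[C:6](C)=[CH2:3]`

Let us start with the ring of atoms in which the bonds change: N2, N5, N4, C6 and C3, five reacting atoms closed into a ring at the saddle point, with the acetyl carbonyl group s-cis to the reacting C3-C6 double bond. On the left of the board we have the silyl azide `C[Si](C)(C)[N:2]=[N+:5]=[N-:4]`, with the trimethylsilyl group on N2 and the formal negative charge on N4. Beside it stands the enone `CC(=O)[C:6](C)=[CH2:3]`, where C3 is the methylene end and C6 carries the methyl and the acetyl group. In the product `CC(=O)[C@@:6]1(C)[N:4]=[N:5][N:2]([Si](C)(C)C)[CH2:3]1` we read off what has happened. N2-C3 forms and N4-C6 forms, and C3-C6 and N2-N5 each drop to a single bond. The silyl group stays on N2, and C6 is now a stereocentre bonded to N4.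

What we want to know next is an energy. How high is the saddle point above the two molecules, and how does that number depend on the level at which we ask? One convention before any number goes on the board: the level is B3LYP-D3(BJ)/def2-SVP in the gas phase and the energies are given in electronic energy, unless something else is named; a barrier is counted from the separated molecules. The saddle point and the minima on both sides are optimised at that level, and every other level is a single point on those structures.

At the geometry's own level we write down a 12.9 kcal/mol barrier in electronic energy above the separated molecules at B3LYP-D3(BJ)/def2-SVP in the gas phase. The product side gets a reaction energy of -20.3 kcal/mol in electronic energy between the separate, relaxed molecules of the two sides at B3LYP-D3(BJ)/def2-SVP in the gas phase.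

Now we keep this basis set and change to the other functional of the same family of names, which yields a 12.4 kcal/mol barrier in electronic energy above the separated molecules at PBE0-D3(BJ)/def2-SVP//B3LYP-D3(BJ)/def2-SVP in the gas phase. As for the shift, set against B3LYP-D3(BJ)/def2-SVP, PBE0-D3(BJ)/def2-SVP//B3LYP-D3(BJ)/def2-SVP moves the barrier, counted from the separated molecules, by 0.4 kcal/mol, which counts as about the same, both in electronic energy in the gas phase.

Next we go back to the first functional with the other basis set, and the calculation gives an 18.1 kcal/mol barrier in electronic energy above the separated molecules at B3LYP-D3(BJ)/def2-TZVP//B3LYP-D3(BJ)/def2-SVP in the gas phase. Here set against B3LYP-D3(BJ)/def2-SVP, B3LYP-D3(BJ)/def2-TZVP//B3LYP-D3(BJ)/def2-SVP raises the barrier, counted from the separated molecules, by 5.3 kcal/mol, both in electronic energy in the gas phase.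

What does the next level on our list say of the same saddle point? We find a 21.7 kcal/mol barrier in electronic energy above the separated molecules at M06-2X/def2-TZVP//B3LYP-D3(BJ)/def2-SVP in the gas phase. For this one, set against B3LYP-D3(BJ)/def2-SVP, M06-2X/def2-TZVP//B3LYP-D3(BJ)/def2-SVP raises the barrier, counted from the separated molecules, by 8.9 kcal/mol, both in electronic energy in the gas phase.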